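Read from `C/[N:1]=[C:8](\C1CCCC1)[N:7]=[N+:5]=[N-:6]>>C[n:1]1[c:8](C2CCCC2)[n:7][n:5][n:6]1`, the bond to be made is N1-N6, between the imine nitrogen and the terminal nitrogen of the azide chain.

The step drawn here, read from left to right, is an azide-tetrazole ring closure.

The left side is one open-chain molecule, `C/[N:1]=[C:8](/[N:7]=[N+:5]=[N-:6])C1CCCC1`: C8 carries a double bond to N1, and the azide chain of N7, N5 and N6 is joined to C8 by the single bond C8-N7. In that chain N5 bears the formal positive charge and N6 the formal negative one. The right side is also one molecule, `C[n:1]1[n:6][n:5][n:7][c:8]1C1CCCC1`, a tetrazole with a five-membered ring of four nitrogens and one carbon. The new bond N1-N6 closes this ring, and the formal charges of N5 and N6 are gone from the drawing. No bond has to be broken outright: the other changes in the drawing are changes of multiplicity between atoms that are already joined. Written with alternating ring bonds, N1-C8 and N5-N7 each drop to a single bond and C8-N7 rises to a double bond. N5-N6, drawn as a double bond within the azide chain, is a ring bond in the tetrazole. At the reacting atoms, N1 bears a methyl group, and C8 bears a cyclopentyl ring.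

The level is B3LYP-D3(BJ)/def2-SVP in the gas phase, for geometries and harmonic frequencies too; each reaction energy is the difference between the reactant and the product, each at its lowest located minimum: what the product side has, less what the reactant side has; in this class one molecule becomes another; free energies are for ideal gases at 298.15 K, each species at 1 atm. The electronic reaction energy of this step, -17.3 kcal/mol, becomes -15.2 kcal/mol in free energy: the correction amounts to +2.1 kcal/mol. By itself the entropy term is +1.1 kcal/mol: no molecule is gained or lost, so little free motion is traded for vibration or back; the rest of the correction, +1.0 kcal/mol, is zero-point energy and thermal enthalpy. For the 14,077 computed steps of whatever class in which one molecule becomes another, the largest with 26 non-hydrogen atoms, the correction has a median of 0.0 kcal/mol, and four in five lie between -1.7 kcal/mol and +2.8 kcal/mol; for any such step of a class not counted here the electronic reaction energy stands as the estimate; margin 2.8 kcal/mol. Narrowed to this class (401 counted steps) the median correction is +2.2 kcal/mol and four in five fall between +1.9 kcal/mol and +2.7 kcal/mol; this step lies inside that range. The finer rule puts the reaction energy in free energy of a further step of the class at its electronic reaction energy plus 2.2 kcal/mol, margin 0.5 kcal/mol, that range's farthest reach from its median; it is the correction's spread that the margin measures: how accurate the reaction energy is at this level is another matter. On this step the coarser rule adds nothing: -17.3 kcal/mol against -15.2 kcal/mol computed, 2.1 kcal/mol apart, inside the coarser rule's margin of 2.8 kcal/mol. With the class known, -17.3 kcal/mol plus 2.2 kcal/mol comes to -15.1 kcal/mol, which leaves 0.1 kcal/mol to the computed -15.2 kcal/mol, inside the class's margin of 0.5 kcal/mol; of the two the class's rule lands nearer.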